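Take the bonds that have to be made and broken, and read their labels off the reaction as drawn: `[BH3-:4][NH3+:6].COC[C:7](c1ccccc1F)=[O:9]>>[BH2:4][NH2:6].COC[C@H:7](c1ccccc1F)[OH:9]`. As drawn, from left to right, this step is a transfer of two hydrogens from an amine borane to a carbonyl group.

Which bonds form? H6-O9 and H4-C7. Which bonds break? H6-N6 and B4-H4. Each named hydrogen changes its partner: H4 goes from boron to the carbonyl carbon, and H6 goes from nitrogen to the carbonyl oxygen.

What are the two molecules? The amine borane `[BH3-:4][NH3+:6]` is a boron atom, B4, bonded to a nitrogen atom, N6, with three hydrogens on each. B4 carries a formal negative charge and N6 a formal positive charge. Of the three hydrogens on B4, H4 is the one that moves; of the three on N6, H6 is the one that moves. The other two on each atom stay in place.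

The ketone `COC[C:7](=[O:9])c1ccccc1F` has its carbonyl carbon, C7, double-bonded to O9. What else sits on C7? Two carbon groups. One is a methoxymethyl group. The other is a benzene ring, a six-membered ring with a fluorine on the ring carbon next to the one bonded to C7. Neither C7 nor O9 bears a hydrogen here, and C7-O9 drops to a single bond.

What is new in the products? In `COC[C@@H:7]([OH:9])c1ccccc1F`, C7 now bears the former H4 and O9 bears the former H6, as a hydroxyl group. C7 is now a stereocentre, drawn with one configuration. In `[BH2:4][NH2:6]`, B4 and N6 each bear two hydrogens, and neither carries a formal charge.

Counted from the complex of the two partners: electronic energies, gas phase, geometries from B3LYP-D3(BJ)/def2-SVP throughout. A complex of the two molecules lies 11.1 kcal/mol below them at B3LYP-D3(BJ)/def2-SVP, and the saddle point 0.3 kcal/mol below them: counted from the separated molecules the barrier would be negative, so the barriers here count from the complex. Keep basis-set superposition in mind: with a double-zeta basis, partners that sit close use each other's basis functions, so the complex and the saddle point both come out a few kcal/mol too low relative to the separated molecules. This step's barrier is 10.8 kcal/mol at B3LYP-D3(BJ)/def2-SVP and 13.9 kcal/mol at ωB97M-V/def2-TZVP: it moves by +3.1 kcal/mol. Over 155 steps of the class, computed alike, that change has a median of +3.4 kcal/mol; its middle eight tenths run from +2.4 kcal/mol to +4.3 kcal/mol: this step lies inside that span. The barrier at B3LYP-D3(BJ)/def2-SVP with the class's median added came within 1.0 kcal/mol of the barrier at ωB97M-V/def2-TZVP in eight of ten or more of these steps: allow for as much on a next step of the class. For this step the sum is 14.2 kcal/mol and the barrier at ωB97M-V/def2-TZVP 13.9 kcal/mol: 0.3 kcal/mol apart, within the allowance; without the median added the miss is 3.1 kcal/mol; this step is itself among the 155 steps counted.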